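Which bonds have to be made and broken in `COc1cccc([C:10]#[N+:2][CH-:4]/[CH:9]=[CH:5]\[CH3:7])c1>>COc1cccc(/[CH:10]=[N:2]/[CH:4]=[CH:9]\[CH:5]=[CH2:7])c1`? H7-C10 forms and H7-C7 breaks.

The step drawn here, read from left to right, is a [1,6] shift of hydrogen from a methyl group, cis to the dipole on the far carbon of the vinyl group, to the nitrile carbon of a C-vinyl nitrile ylide, giving a 2-azatriene.

What does the reactant carry at these atoms? C7 is the methyl carbon, bearing H7 and two other hydrogens, and it is joined to C5. C5 and C9 each carry one hydrogen and share a double bond, with C7 and C4 cis across it. C4 carries one hydrogen and the formal negative charge. N2 carries the formal positive charge and a triple bond to C10. C10 bears no hydrogen; its substituent is a phenyl ring with a methoxy group meta to C10.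

What is new in the product? C10 now bears the former H7 beside the aryl ring, and its triple bond to N2 is a double bond, with the aryl ring and C4 trans across it. C7 is a methylene end: C7-C5 rises to a double bond. C5-C9 drops to a single bond, and C9-C4 rises to a double bond, with N2 and C5 cis across it. The product carries no formal charge.

One level throughout, B3LYP-D3(BJ)/def2-SVP, gas phase, geometries and harmonic frequencies included; in this class one molecule passes through the saddle point; each barrier is taken from the reactant at its lowest located minimum.

To the electronic barrier is added the change in zero-point energy, the energy that a molecule's vibrations keep even at absolute zero.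

With zero-point energy the barrier of this step reads 9.5 kcal/mol, in electronic energy 11.5 kcal/mol: they differ by the correction, -2.0 kcal/mol.

166 steps counted for the class: a median correction of -2.2 kcal/mol, four in five between -2.5 kcal/mol and -2.0 kcal/mol; this step's correction lies at the upper end of that range.

To estimate a further step of this class, take 2.2 kcal/mol off its electronic barrier and expect to be within 0.3 kcal/mol, as for at least four in five counted steps.

11.5 kcal/mol less 2.2 kcal/mol leaves 9.3 kcal/mol; computed: 9.5 kcal/mol; the gap, 0.2 kcal/mol, lies inside the margin.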